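Let us start with what is drawn. The reactant is `[H]/N=C/CC(C)(O)C(C)O`, with labels `[H]/[N:7]=[CH:5]/C[C:3](C)([OH:4])[CH:2](C)O`. C3 is a tertiary carbon: it carries a methyl group, the hydroxyl group whose oxygen is O4 and whose hydrogen is H4, the methylene bridge, and C2. C2 itself bears a methyl group and a second hydroxyl group. On the other side of the methylene bridge sits the imine carbon C5, doubly bonded to N7, and N7 has one hydrogen of its own. The product is `CC(=O)CC(N)C(C)O`.

Now the bonds. C2-C3 breaks and C2-C5 forms, so the carbon with its methyl and hydroxyl groups moves from one side of the methylene bridge to the other. O4-H4 breaks and N7-H4 forms, so the hydroxyl hydrogen ends on nitrogen. C3-O4 rises to a double bond and C5-N7 drops to a single bond. The reacting atoms form a ring of six atoms at the transition state.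

What would one say with the structures alone? The forecaster reasoned that a saturated carbon should be a poor migrating group, because its orbital is directional and would bridge two centres badly. It expected a high barrier on that ground, and it thought that the gain of a carbonyl group and an amine should take something off it. The forecaster argued that N7 should be basic enough and H4 acidic enough for the hydrogen to set off toward nitrogen ahead of the carbon shift. It pictured negative character on O4 that would push C2 away from C3, and it pictured cationic character at C5 that would invite C2 in. The forecaster concluded that the path should run in two stages, hydrogen transfer and then the carbon shift. With the heavy atoms still rearranging at the saddle point, it expected a central transition state.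

Now we walk the path, and we need two conventions. For the energies, what follows is electronic energy at B3LYP-D3(BJ)/def2-SVP in the gas phase wherever nothing else is named, with each barrier counted from the minimum at the reactant end of the path. For the bonds, by bond order is meant the Wiberg bond order in the IAO basis, by charge the IAO charge.

We look at the start of the stretch, at where H4 stands between O4 and N7 and at how C2 sits between C3 and C5: at 1% of the stretch of the path in which the bonds change the electronic energy at B3LYP-D3(BJ)/def2-SVP in the gas phase is 22.6 kcal/mol above the minimum at the reactant end of the path, with C2-C5 at 2.70 Å (bond order 0.01), N7-H4 at 1.70 Å (0.14), C2-C3 at 1.79 Å (0.84), O4-H4 at 0.99 Å (0.73).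

Next, where does the top lie? The transition state comes at 41% of the stretch of the path in which the bonds change. The climb comes out as a 58.4 kcal/mol barrier in electronic energy above the minimum at the reactant end of the path at B3LYP-D3(BJ)/def2-SVP in the gas phase. On the same geometries we also have a 66.7 kcal/mol barrier in electronic energy above the minimum at the reactant end of the path at ωB97M-V/def2-TZVP//B3LYP-D3(BJ)/def2-SVP in the gas phase. On the height, then, the blind forecast of 46.0 kcal/mol for the barrier in electronic energy above the minimum at the reactant end of the path at B3LYP-D3(BJ)/def2-SVP in the gas phase lies 12.4 kcal/mol under the calculated value.

Just past the top the atom to watch is C2, between its old partner and its new one: at 50% of the stretch of the path in which the bonds change the electronic energy at B3LYP-D3(BJ)/def2-SVP in the gas phase is 56.9 kcal/mol above the minimum at the reactant end of the path, with C2-C5 at 2.43 Å (bond order 0.34), N7-H4 at 1.05 Å (0.77), C2-C3 at 2.24 Å (0.28), O4-H4 at 1.71 Å (0.12).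

How do O4-H4 and N7-H4 relate along the way? Along the path O4-H4 and N7-H4 change together. As for the sequence of hydrogen and carbon, the blind forecast that O4-H4 would change before C2-C5 along the path holds: along the path C2-C5 lags behind O4-H4. The forecast that the transition state would be central holds: judged by how far the bond changes have come, the transition state is central. That leaves the number of stages: the forecast that the path would run in two stages does not hold: the path has a single stage.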